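On the whiteboard we have an amino acid whose amine-bearing carbon sits between a carboxylic acid group and a quaternary carbon that carries two methyl groups and a methoxy group.

`C[O:7][C:9](C)(C)[CH:3](N)[C:8](=O)O>>C[O:7][CH:3](N)[C:9](C)(C)[C:8](=O)O`

The methoxy oxygen and the carboxyl carbon trade places across the central carbon-carbon bond: C9-C8 forms, C3-O7 forms, C3-C8 breaks and C9-O7 breaks, and the reacting atoms form a ring of four atoms at the transition state.

The Wiberg bond orders (IAO basis, at B3LYP-D3(BJ)/def2-SVP) of the bonds that change, each at the reactant end of the path, at the transition state and at the product end: C9-C8 0.01, 0.25, 0.94; C3-O7 0.03, 0.18, 0.95; C3-C8 0.94, 0.18, 0.01; C9-O7 0.94, 0.31, 0.03.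

C3-C8 is the bond from the amine-bearing carbon to the carboxyl carbon, and C3-O7 joins that same carbon to the methoxy oxygen; of the bonds that form or break, C3-C8, which breaks, has come furthest at the transition state, 82% of its change in bond order, and C3-O7, which forms, least, 16%.

The transition state has a single imaginary frequency of 723i cm-1; of the stretching of the four forming and breaking bonds in that mode C9-C8 and C9-O7 make up the largest shares, 33% and 32%.

The IAO charges on the labelled atoms, at B3LYP-D3(BJ)/def2-SVP, in e, again at the reactant end of the path, the transition state and the product end: C8 0.50, 0.28, 0.52; C3 -0.06, 0.13, 0.20; O7 -0.40, -0.58, -0.40; C9 0.25, 0.19, -0.02.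

C8 is the carbon of the carboxylic acid group and O7 is the oxygen that keeps its methyl group throughout; of the three places it is at the transition state that C8 is most negative: by 0.22 e against the reactant end of the path, by 0.24 e against the product end; of the three places it is at the transition state that O7 is most negative: by 0.18 e against the reactant end of the path, by 0.18 e against the product end.

C3 is the carbon that holds the amino group and one hydrogen, and among the labelled atoms C3 has become more positive by 0.19 e on the way to the transition state, more than any other.

The Wiberg orders of an atom's own changing bonds, summed at the reactant end of the path, then at the transition state, then at the product end: C8 (C9-C8 and C3-C8): 0.95, 0.43, 0.95, with its lowest value at the transition state; O7 (C3-O7 and C9-O7): 0.97, 0.49, 0.98, with its lowest value at the transition state; C3 (C3-O7 and C3-C8): 0.97, 0.36, 0.96, with its lowest value at the transition state.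

Of every 100 labelled atoms, in the steps computed for this set as this one was, that have two or more changing bonds and are more negative at the transition state than at either end of the path, the sum of these bonds' orders is lowest at the transition state, by 0.10 or more against both ends, in 95, neither lowest nor highest by that much in 5, and highest in 0; C8 is one of the 95 with the lowest sum at the transition state; O7 is one of the 95 with the lowest sum at the transition state.

For this double swap of the carboxyl group and the methoxy group across the bond between C3 and C9, the calculation gives us a 91.3 kcal/mol barrier in electronic energy above the minimum at the reactant end of the path at ωB97M-V/def2-TZVP//B3LYP-D3(BJ)/def2-SVP in the gas phase.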